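`C[C:7]([CH:9]=[CH2:3])=[CH2:4].FC(F)[CH:5]=[O:8]`

A methyl group sits on C7 of the diene `C[C:7]([CH:9]=[CH2:3])=[CH2:4]`, next to the terminal carbon C4, and the other terminal carbon C3 is joined to C9, which bears a single hydrogen. The aldehyde `FC(F)[CH:5]=[O:8]` has a difluoromethyl group on its carbonyl carbon C5, and O8 is the carbonyl oxygen. The step as drawn is `C[C:7]([CH:9]=[CH2:3])=[CH2:4].FC(F)[CH:5]=[O:8]>>C[C:7]1=[CH:9][CH2:3][O:8][C@H:5](C(F)F)[CH2:4]1`. As drawn, from left to right, this step is a hetero-Diels-Alder reaction of a diene with a heterodienophile. Two bonds form, C4-C5 and C3-O8. C7-C9 rises to a double bond, while C4-C7, C9-C3 and C5-O8 each drop to a single bond. The product is a six-membered ring with one oxygen.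

The forecaster reasoned that the methyl group would donate electrons and make C4 the most nucleophilic end of the diene. The forecaster expected the difluoromethyl group to withdraw electrons and make C5 very electrophilic. The forecaster concluded that this electronic match would bring the barrier down. For the energy of the whole step, the two pi bonds given up should be replaced by two new sigma bonds. The forecaster thought that the strength of the carbonyl pi bond would leave the step less exothermic than an all-carbon case.

Energies are given in electronic energy at ωB97M-V/def2-TZVP//B3LYP-D3(BJ)/def2-SVP in the gas phase and a barrier is counted from the separated molecules, unless something else is named. The calculation gives an 18.1 kcal/mol barrier in electronic energy above the separated molecules at ωB97M-V/def2-TZVP//B3LYP-D3(BJ)/def2-SVP in the gas phase. The blind forecast of 24.0 kcal/mol for the barrier in electronic energy above the separated molecules at ωB97M-V/def2-TZVP//B3LYP-D3(BJ)/def2-SVP in the gas phase proved 5.9 kcal/mol too high. Zero-point energy comes first among the corrections and gives a 20.0 kcal/mol barrier in electronic energy with zero-point energy above the separated molecules at ωB97M-V/def2-TZVP//B3LYP-D3(BJ)/def2-SVP in the gas phase. Enthalpy comes next with a 19.0 kcal/mol barrier in enthalpy above the separated molecules at ωB97M-V/def2-TZVP//B3LYP-D3(BJ)/def2-SVP in the gas phase. Free energy brings in a 33.3 kcal/mol barrier in free energy (harmonic, 1 atm) above the separated molecules at ωB97M-V/def2-TZVP//B3LYP-D3(BJ)/def2-SVP in the gas phase. The treatment of low modes after Grimme gives each vibration an entropy between that of a harmonic oscillator and that of a free rotor, closer to the rotor the softer the vibration, while zero-point energy and enthalpy stay harmonic. This treatment gives a 33.6 kcal/mol barrier in free energy (low modes after Grimme, 1 atm) above the separated molecules at ωB97M-V/def2-TZVP//B3LYP-D3(BJ)/def2-SVP in the gas phase. Changing the standard state leads to a 31.4 kcal/mol barrier in free energy (harmonic, 1 M) above the separated molecules at ωB97M-V/def2-TZVP//B3LYP-D3(BJ)/def2-SVP in the gas phase and to a 31.7 kcal/mol barrier in free energy (low modes after Grimme, 1 M) above the separated molecules at ωB97M-V/def2-TZVP//B3LYP-D3(BJ)/def2-SVP in the gas phase.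

The count can also start from the complex that the two partners form. From this zero the saddle point stands at a 20.1 kcal/mol barrier in electronic energy above the complex of the two partners at ωB97M-V/def2-TZVP//B3LYP-D3(BJ)/def2-SVP in the gas phase. The same zero yields a 23.3 kcal/mol barrier in free energy (low modes after Grimme, 1 atm) above the complex of the two partners at ωB97M-V/def2-TZVP//B3LYP-D3(BJ)/def2-SVP in the gas phase. Counted from the complex of the two partners the barrier in electronic energy at B3LYP-D3(BJ)/def2-SVP in the gas phase is 4.0 kcal/mol higher than counted from the separated molecules. Keep basis-set superposition in mind: with a double-zeta basis, partners that sit close use each other's basis functions, so the complex and the saddle point both come out a few kcal/mol too low relative to the separated molecules.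

The step has a -34.6 kcal/mol reaction energy in electronic energy between the separate, relaxed molecules of the two sides at ωB97M-V/def2-TZVP//B3LYP-D3(BJ)/def2-SVP in the gas phase. The blind forecast of -22.0 kcal/mol for the reaction energy in electronic energy between the separate, relaxed molecules of the two sides at ωB97M-V/def2-TZVP//B3LYP-D3(BJ)/def2-SVP in the gas phase proved 12.6 kcal/mol too high. The path shows a -31.2 kcal/mol reaction energy in electronic energy between the minima at the two ends of the path at ωB97M-V/def2-TZVP//B3LYP-D3(BJ)/def2-SVP in the gas phase. It also shows a -29.9 kcal/mol reaction energy in electronic energy between the minima at the two ends of the path at B3LYP-D3(BJ)/def2-SVP in the gas phase.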